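How high is the barrier when this ylide comes apart, and how much does that number differ from one level to another?

Let us begin with what the drawing shows, and then take the numbers one at a time. `C[N+:9](C)([CH2-:1])[CH2:6][CH2:3]C#N>>C[N:9](C)[CH3:1].N#C[CH:3]=[CH2:6]` On the left, N9 carries the positive charge and holds four carbon groups: two methyl groups, the negatively charged methylene C1, and the chain that runs through C6 to C3. C3 stands next to C6 and bears the cyano group, along with the hydrogen H3. Now read across to the right. One bond forms, H3-C1, and two break, H3-C3 and C6-N9. C3-C6 rises to a double bond. C1 ends up as a methyl group, which gives N9 three methyl groups in `CN(C)C`, while the cyano group stays on C3 in `C=CC#N`.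

As drawn, from left to right, this step is an alpha',beta elimination of a free ammonium ylide over five centres, the ylide carbon taking the beta hydrogen, giving an alkene and a tertiary amine.

The saddle point and the minima on both sides were optimised at B3LYP-D3(BJ)/def2-SVP, and every other level we meet here is a single point on those geometries. So there are two questions for each level. What does it give for the barrier and the reaction energy? And how far does its barrier shift against the geometry's own level?

Unless something else is named, an energy here is an electronic energy at B3LYP-D3(BJ)/def2-SVP in the gas phase, and a barrier is counted from the reactant at its lowest located minimum. The geometry's own level gives the step a barrier in electronic energy above the reactant at its lowest located minimum at B3LYP-D3(BJ)/def2-SVP in the gas phase that comes to 2.9 kcal/mol. Alongside it stands a reaction energy in electronic energy between the separate, relaxed molecules of the two sides at B3LYP-D3(BJ)/def2-SVP in the gas phase that comes to -41.3 kcal/mol.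

Now for the single points, starting with the B3LYP entry. The step here has a barrier in electronic energy above the reactant at its lowest located minimum at B3LYP/6-31G(d)//B3LYP-D3(BJ)/def2-SVP in the gas phase that comes to 2.7 kcal/mol. Its companion is a reaction energy in electronic energy between the separate, relaxed molecules of the two sides at B3LYP/6-31G(d)//B3LYP-D3(BJ)/def2-SVP in the gas phase that comes to -50.4 kcal/mol. Against the starting level, in electronic energy in the gas phase, the change from B3LYP-D3(BJ)/def2-SVP to B3LYP/6-31G(d)//B3LYP-D3(BJ)/def2-SVP moves the barrier, counted from the reactant at its lowest located minimum, by 0.2 kcal/mol, which counts as about the same.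

Next comes the level that keeps the def2-SVP basis set under a new name of functional. It assigns the step a barrier in electronic energy above the reactant at its lowest located minimum at ωB97X-D/def2-SVP//B3LYP-D3(BJ)/def2-SVP in the gas phase that comes to 6.6 kcal/mol. With it comes a reaction energy in electronic energy between the separate, relaxed molecules of the two sides at ωB97X-D/def2-SVP//B3LYP-D3(BJ)/def2-SVP in the gas phase that comes to -39.7 kcal/mol. As for the shift, in electronic energy in the gas phase, the change from B3LYP-D3(BJ)/def2-SVP to ωB97X-D/def2-SVP//B3LYP-D3(BJ)/def2-SVP raises the barrier, counted from the reactant at its lowest located minimum, by 3.7 kcal/mol.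

That leaves one level. It assigns the step a barrier in electronic energy above the reactant at its lowest located minimum at M06-2X/def2-TZVP//B3LYP-D3(BJ)/def2-SVP in the gas phase that comes to 9.1 kcal/mol. Beside that stands a reaction energy in electronic energy between the separate, relaxed molecules of the two sides at M06-2X/def2-TZVP//B3LYP-D3(BJ)/def2-SVP in the gas phase that comes to -37.2 kcal/mol. Its shift completes the answer: in electronic energy in the gas phase, the change from B3LYP-D3(BJ)/def2-SVP to M06-2X/def2-TZVP//B3LYP-D3(BJ)/def2-SVP raises the barrier, counted from the reactant at its lowest located minimum, by 6.2 kcal/mol.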